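The question is how far the barrier of one ring-forming step differs between two kinds of calculation, where this step stands among the steps of its class, and what to allow for on a next step of that class.

In the reaction as drawn, `N=[C:9]=[N:7]C/[CH:6]=[CH:4]\N>>[H]/N=[C:9]1/[N:7]2C[CH:6]2[CH:4]1N`, C4 bears an amino group, C6 is joined through a methylene group to N7, and C9 stands between two nitrogens in a carbodiimide unit, doubly bonded to N7 and to an imino nitrogen with one hydrogen. A carbon-carbon bond forms, a carbon-nitrogen bond forms, a carbon-carbon double bond becomes a single bond and a carbon-nitrogen double bond becomes a single bond: this step and the other members of its class, steps that start from one molecule, taken from a public data set and computed anew, share this pattern of bonds. For the class it counts which bonds change and which of them share an atom, nothing else in the molecule; no member has more than 9 non-hydrogen atoms.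

The reactant is an open chain, in which C4 and C6 each carry one hydrogen and share the carbon-carbon double bond. Two new bonds join the ends of this chain: C4-C9 forms and C6-N7 forms. C4-C6 drops to a single bond, and N7-C9 drops to a single bond. The product is bicyclic: a four-membered ring of C4, C6, N7 and C9 shares C6-N7 with a three-membered ring closed by the methylene carbon. In it C9 carries the imino group as an exocyclic double bond, C4 carries the amino group and a hydrogen, C6 carries a hydrogen, and N7 has three bonds to ring atoms and no hydrogen.

On geometries from B3LYP-D3(BJ)/def2-SVP throughout: electronic energies in the gas phase, with barriers from the minimum at the reactant end of the path. 66.8 kcal/mol at M06-2X/def2-TZVP, 64.4 kcal/mol at ωB97M-V/def2-TZVP: this step's barrier moves by -2.4 kcal/mol between the two. Of its class 91 steps are computed alike: for them that move has a median of -1.3 kcal/mol, and eight of ten lie between -2.8 kcal/mol and +0.5 kcal/mol: this step lies inside that span. The class's median move, -1.3 kcal/mol, is smaller than the allowance, so it is the allowance that counts; for a next step of this class computed alike, add the class's median to its barrier at M06-2X/def2-TZVP and allow 1.8 kcal/mol either way for the barrier at ωB97M-V/def2-TZVP: the sum lay that near in eight of ten or more of the steps counted. If nothing is added, this step's barrier at M06-2X/def2-TZVP is 2.4 kcal/mol off the one at ωB97M-V/def2-TZVP; with the median added the sum reads 65.5 kcal/mol and misses by 1.1 kcal/mol: within the allowance. This step is one of the 91 steps counted.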